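Start with the bonds to be made and broken, by their labels, in `COC(=O)[N-:9]/[N+:2](C)=[N:3]/C.CO[C:7]#[CH:4]>>COC(=O)[N:9]1[N:2](C)[N:3](C)[C:7](OC)=[CH:4]1`. The step drawn here, read from left to right, is a 1,3-dipolar cycloaddition of an azimine to an alkyne. Two bonds form: N3-C7 and N9-C4. Nothing is broken outright; N3-N2 drops to a single bond and C7-C4 drops to a double bond. The azimine is `COC(=O)[N-:9]/[N+:2](C)=[N:3]/C`, a chain of three nitrogens with N2 in the middle, carrying a methyl group and the formal plus charge. N9, at one end of the chain, carries the formal minus charge and a methoxycarbonyl group. N3, at the other end, carries a methyl group and is double-bonded to N2. The alkyne is `CO[C:7]#[CH:4]`, with a terminal triple bond: C7 carries a methoxy group and C4 carries a hydrogen. The product `COC(=O)[N:9]1[N:2](C)[N:3](C)[C:7](OC)=[CH:4]1` is a neutral five-membered ring, with the ring atoms in the order N9, N2, N3, C7, C4. Barriers are told in electronic energy, at B3LYP-D3(BJ)/def2-SVP; the geometries are those optimised in the gas phase, and a solvent model enters by single-point energies on them; the zero of every barrier is the separated molecules. This step's barrier stands at 5.4 kcal/mol in the gas phase and at 8.5 kcal/mol in a conductor-like polarizable continuum model of toluene, a shift of +3.1 kcal/mol with the change of medium. With 406 steps of this class counted, the barrier shifts by a median of +2.0 kcal/mol, in eight of ten steps by +0.8 kcal/mol to +3.3 kcal/mol; this step is one of the counted; it lies within that span. If a further step of this class is in question, the barrier in the gas phase plus 2.0 kcal/mol serves as the estimate of the one in the conductor-like model of toluene, the margin being 1.3 kcal/mol, the span's greatest distance from the median; such a margin leaves the continuum model's own error aside; the margin of this class is larger than half of its median shift (1.3 kcal/mol against 2.0 kcal/mol): in eight of ten counted steps the barrier shifts the same way, by +0.8 kcal/mol at one end and +3.3 kcal/mol at the other. On the present step 5.4 kcal/mol plus 2.0 kcal/mol comes out at 7.4 kcal/mol, while the conductor-like model of toluene gives 8.5 kcal/mol, a distance of 1.1 kcal/mol, inside the margin; without the 2.0 kcal/mol of the rule the gap is 3.1 kcal/mol.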